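The molecule `CC(=O)[N-:4][N+:5](C)=[CH2:9]` has an acetyl group on N4, a methyl group on N5 and two hydrogens on the methylene end C9. As drawn, N5 bears the formal positive charge and N4 the formal negative charge, and a double bond joins N5 to C9. The partner `N#Cc1cccc([C:2]#[CH:8])c1` has one hydrogen on the terminal carbon C8, while C2 bears a phenyl ring with a cyano group in the meta position. Both ends of the first molecule can reach both alkyne carbons, and this opens a fork with two orientations. Each path forms two bonds. The substituted carbon at nitrogen path is drawn as `CC(=O)[N-:4][N+:5](C)=[CH2:9].N#Cc1cccc([C:2]#[CH:8])c1>>CC(=O)[N:4]1[N:5](C)[CH2:9][CH:8]=[C:2]1c1cccc(C#N)c1`: C9-C8 and N4-C2 form, and the ring-bearing carbon ends up bonded to the nitrogen with the acetyl group. The substituted carbon at carbon path forms C9-C2 and N4-C8 instead, and it leads to `CC(=O)[N:4]1[CH:8]=[C:2](c2cccc(C#N)c2)[CH2:9][N:5]1C`, where C2 is bonded to the methylene carbon and C8, with its hydrogen, is bonded to N4. Each product holds a five-membered ring. In both products, C9-N5 drops to a single bond, and the triple bond of the alkyne has become a double bond.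

The forecaster reasoned that C9 would be the electrophilic end of the molecule and N4 the nucleophilic end. It thought that the acetyl group would drain some of that nucleophilicity. The forecaster judged that the cyano group should make the alkyne a somewhat better electrophile. It expected that the barrier would be set mainly by N4 reaching toward the terminal carbon C8. The forecaster reasoned that partial negative charge developing on C2 would be stabilised by the ring on that path. It thought that the alternative path would develop positive character on C2 that the ring would resist. The aryl group was also expected to end up beside the methylene carbon, away from the acetyl group. The forecaster expected that the substituted carbon at carbon path would have the lower barrier.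

Here the level is ωB97M-V/def2-TZVP//B3LYP-D3(BJ)/def2-SVP in the gas phase, energies are told in electronic energy and a barrier is measured from the separated molecules, save where something else is named. On the barriers, the blind forecast that the substituted carbon at carbon path would have the lower barrier does not hold: the barrier in electronic energy above the separated molecules at ωB97M-V/def2-TZVP//B3LYP-D3(BJ)/def2-SVP in the gas phase on the substituted carbon at nitrogen path, 11.9 kcal/mol, and that on the substituted carbon at carbon path, 12.5 kcal/mol, are about the same.

How far have the new bonds come at each saddle point? Bond orders are Wiberg bond orders in the IAO basis, at B3LYP-D3(BJ)/def2-SVP. The optimised saddle point of the one orientation has lengths of 2.14 Å for C9-C8 and 2.56 Å for N4-C2 at the transition state of the substituted carbon at nitrogen path. C9-C8 stands at 34% of its change in bond order, and N4-C2 stands at 15% of its change in bond order. C9-C8 is further along than N4-C2 at the transition state of the substituted carbon at nitrogen path. The rival saddle point shows lengths of 2.39 Å for C9-C2 and 2.13 Å for N4-C8 at the transition state of the substituted carbon at carbon path. C9-C2 stands at 22% of its change in bond order, and N4-C8 stands at 28% of its change in bond order. Along the two reaction coordinates, the transition state is early in both paths.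

Setting the two paths side by side, the barrier in electronic energy above the separated molecules at ωB97M-V/def2-TZVP//B3LYP-D3(BJ)/def2-SVP in the gas phase of the substituted carbon at carbon path and that of the substituted carbon at nitrogen path lie 0.6 kcal/mol apart, which counts as about the same. The substituted carbon at nitrogen path and the substituted carbon at carbon path lie too close to name a winner. On the product side, the reaction energy in electronic energy between the separate, relaxed molecules of the two sides at ωB97M-V/def2-TZVP//B3LYP-D3(BJ)/def2-SVP in the gas phase on the substituted carbon at nitrogen path, -62.9 kcal/mol, is higher than that on the substituted carbon at carbon path, -64.7 kcal/mol. Finally, the calculation adds that the barrier in electronic energy above the separated molecules at B3LYP-D3(BJ)/def2-SVP in the gas phase on the substituted carbon at nitrogen path, 5.4 kcal/mol, is lower than that on the substituted carbon at carbon path, 7.2 kcal/mol.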